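Student: I have a calculated barrier for the addition of `[CH2:9]=[C:5](F)C=O` to `CC[c:8]1[cH:2][cH:7][cH:3]o1`, but how does that number depend on the level that is named beside it?

Tutor: Let us begin with the ring of six reacting atoms at the saddle point: C8, C2, C7 and C3 come from `CC[c:8]1o[cH:3][cH:7][cH:2]1`, and C5 and C9 come from `O=C[C:5](F)=[CH2:9]`. Around this ring two bonds form, C8-C9 and C3-C5. C8 is the ring carbon that bears the ethyl group, and C9 is the methylene end of the alkene. C3 is the ring carbon next to oxygen on the other side, and C5 carries both the fluorine and the aldehyde group. Inside the diene part, C2-C7 rises to a double bond, while C8-C2 drops to a single bond and C7-C3 drops to a single bond. In the alkene, C9-C5 drops to a single bond. The product is the oxygen-bridged bicycle `CC[C@:8]12O[C@H:3]([CH:7]=[CH:2]1)[C@@:5](F)(C=O)[CH2:9]2`. The saddle point that was located is the exo one, with the aldehyde partner s-cis.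

Now to your question. The saddle point and the minima on both sides were optimised at B3LYP-D3(BJ)/def2-SVP; every other level is a single point on those geometries. A convention comes before any energy: unless something else is named, an energy here is an electronic energy at B3LYP-D3(BJ)/def2-SVP in the gas phase, and a barrier is counted from the separated molecules. How high is the climb at the geometry's own level? The optimised structures yield a barrier in electronic energy above the separated molecules at B3LYP-D3(BJ)/def2-SVP in the gas phase that comes to 12.8 kcal/mol. What does the step release there? The answer is a reaction energy in electronic energy between the separate, relaxed molecules of the two sides at B3LYP-D3(BJ)/def2-SVP in the gas phase that comes to -9.5 kcal/mol.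

What do the other levels say of the same step? Start with the one whose name stands closest to the geometry's own. It gives a barrier in electronic energy above the separated molecules at B3LYP/6-31G(d)//B3LYP-D3(BJ)/def2-SVP in the gas phase that comes to 21.0 kcal/mol, and in electronic energy in the gas phase, the change from B3LYP-D3(BJ)/def2-SVP to B3LYP/6-31G(d)//B3LYP-D3(BJ)/def2-SVP raises the barrier, counted from the separated molecules, by 8.2 kcal/mol. Its companion number is a reaction energy in electronic energy between the separate, relaxed molecules of the two sides at B3LYP/6-31G(d)//B3LYP-D3(BJ)/def2-SVP in the gas phase that comes to -2.5 kcal/mol.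

Next, staying with the basis set of the geometry, in electronic energy in the gas phase, the change from B3LYP-D3(BJ)/def2-SVP to ωB97X-D/def2-SVP//B3LYP-D3(BJ)/def2-SVP raises the barrier, counted from the separated molecules, by 2.9 kcal/mol.

Then come the three levels that share the other basis set. One of them gives a barrier in electronic energy above the separated molecules at PBE0-D3(BJ)/def2-TZVP//B3LYP-D3(BJ)/def2-SVP in the gas phase that comes to 12.3 kcal/mol, and in electronic energy in the gas phase, the change from B3LYP-D3(BJ)/def2-SVP to PBE0-D3(BJ)/def2-TZVP//B3LYP-D3(BJ)/def2-SVP moves the barrier, counted from the separated molecules, by 0.5 kcal/mol, which counts as about the same. Another gives a barrier in electronic energy above the separated molecules at M06-2X/def2-TZVP//B3LYP-D3(BJ)/def2-SVP in the gas phase that comes to 17.6 kcal/mol, and in electronic energy in the gas phase, the change from B3LYP-D3(BJ)/def2-SVP to M06-2X/def2-TZVP//B3LYP-D3(BJ)/def2-SVP raises the barrier, counted from the separated molecules, by 4.8 kcal/mol. For the remaining one, in electronic energy in the gas phase, the change from B3LYP-D3(BJ)/def2-SVP to ωB97M-V/def2-TZVP//B3LYP-D3(BJ)/def2-SVP raises the barrier, counted from the separated molecules, by 4.9 kcal/mol.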